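How far along its path does the saddle point of the step `COC(=O)c1ccc([C@@:9]2(C)[CH:3]=[CH:1][O:2]2)cc1>>COC(=O)c1ccc(/[C:9](C)=[CH:3]\[CH:1]=[O:2])cc1` lie, and where does that place it among the steps of its class?

O2-C9 breaks. Nothing joins two atoms that were apart in the reactant, and the bonds to be made are double bonds on links already present. C3-C9 rises to a double bond. O2-C1 rises to a double bond. C1-C3 drops to a single bond. Cutting the one link leaves the chain C9, C3, C1, O2, with its atoms in the same sequence as around the ring. As drawn, from left to right, this step is a four-electron ring opening of a 2H-oxete.

The reactant is a four-membered ring of three carbons and one oxygen. O2 is the ring oxygen, bonded to C1 on one side and to C9 on the other. C1 and C3 are joined by the ring's double bond, and each carries one hydrogen and nothing else outside the ring. C9 is the saturated ring carbon. It bears a methyl group and an aryl ring, so it has four different neighbours and is a stereocentre as drawn. The carbon end of O2-C9 therefore holds no hydrogen, and the oxygen end, O2, bears no group of its own. The aryl ring is a benzene ring with two substituents in para position: C9 on one side and, opposite it, a methyl ester group, attached through its carbonyl carbon. The ester group takes no part in the bond changes as drawn.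

The product is an open-chain aldehyde. O2 is now the carbonyl oxygen on C1, and C1 keeps its hydrogen. C3 also keeps its hydrogen and links C1 to C9. C9 keeps the methyl group and the aryl ring, and it is a stereocentre no longer. Its double bond to C3 is drawn with the aryl ring and C1 on the same side. The aryl ring now stands directly on that double bond, and the chain ends in the carbonyl group. The path followed from the saddle point runs down to the ring at one end and to the aldehyde at the other.

Counted from the minimum at the reactant end of the path, the energies are electronic, at B3LYP-D3(BJ)/def2-SVP in the gas phase; how far a bond has come is measured by the share made of its change in Wiberg bond order from end to end of the path. The step has a barrier of 21.9 kcal/mol and a reaction energy of -25.8 kcal/mol. The saddle point in numbers: O2-C9 2.07 Å (bond order 0.41). At the saddle point the breaking bond has come 59% of its way; its class, 209 steps computed alike, has a median of 48%, with eight of ten from 45% to 57%: this step lies over the upper end of that span. Of these steps the half with a reaction energy of -27.6 kcal/mol or under has its saddle points at a median of 48%, the other half at 50%: 2 points apart, the more downhill half the less far along, but step by step the tie is weak (a correlation of +0.23 between reaction energy and progress; under +0.50): in this class the two halves do not part clearly; this step is of the less downhill half. Three classes computed alike, in the order of their median reaction energies, each with that median and with the median of how far the bonds have come at its saddle points: 46 steps of the kind a 1,3-dipolar cycloaddition of a nitrile ylide to an alkyne: -91.5 kcal/mol, 16%; this step's own class, 209 steps: -27.6 kcal/mol, 48%; 210 steps of the kind a Diels-Alder reaction of an azine with an alkene: -7.0 kcal/mol, 42%. A next step of this step's class has 9 points to allow for around the class's median: eight of ten or more of its steps keep within that. At the more reliable ωB97M-V/def2-TZVP the median reaction energy for the Diels-Alder reaction of an azine with an alkene would be about -13 kcal/mol in place of -7.0 kcal/mol.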